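The ring of `CN1[CH2:3][CH:9]=[C:1](c2ccc(Cl)cc2)[CH2:5]1` has five members. Its nitrogen carries a methyl group and is flanked by C3 and C5, the two saturated ring carbons, which bear H3 and H5. C3 is bonded to C9, C5 to C1, and C9-C1 is the ring's double bond. The chlorophenyl group sits on C1.

What happens to this ring? As drawn, the step reads `CN1[CH2:3][CH:9]=[C:1](c2ccc(Cl)cc2)[CH2:5]1>>Cn1[cH:3][cH:9][c:1](-c2ccc(Cl)cc2)[cH:5]1.[H][H]`. As drawn, from left to right, this step is a loss of dihydrogen from a five-membered ring (a 1,4-elimination across the ring). H3-C3 and C5-H5 break, and H3-H5 forms. C3-C9 and C1-C5 gain double-bond character, and C9-C1 drops to a single bond.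

What would one expect from these structures? The forecaster reasoned that H3-C3 and C5-H5 must stretch while H3-H5 is still weak. It expected the two hydrogens to be pulled across the ring toward each other. It also expected the gain from the finished ring to come late and to ease the barrier only modestly. For the overall energy change, the forecaster argued that the product gives up two bonds to hydrogen and a carbon-carbon pi bond in exchange for H3-H5, a mistaken tally, since on balance a pi bond is gained. It judged the gain from the ring to be moderate. It expected a net change close to balance and slightly uphill.

How high is the climb? What follows is electronic energy at ωB97M-V/def2-TZVP on geometries from B3LYP-D3(BJ)/def2-SVP in the gas phase wherever nothing else is named, with each barrier counted from the reactant at its lowest located minimum. The calculation finds a barrier in electronic energy above the reactant at its lowest located minimum at ωB97M-V/def2-TZVP//B3LYP-D3(BJ)/def2-SVP in the gas phase that comes to 47.9 kcal/mol. The blind forecast of 52.0 kcal/mol for the barrier in electronic energy above the reactant at its lowest located minimum at ωB97M-V/def2-TZVP//B3LYP-D3(BJ)/def2-SVP in the gas phase lies 4.1 kcal/mol over the calculated value.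

What remains once zero-point energy enters? The step now faces a barrier in electronic energy with zero-point energy above the reactant at its lowest located minimum at ωB97M-V/def2-TZVP//B3LYP-D3(BJ)/def2-SVP in the gas phase that comes to 43.4 kcal/mol.

And with the thermal terms of enthalpy? The next figure is a barrier in enthalpy above the reactant at its lowest located minimum at ωB97M-V/def2-TZVP//B3LYP-D3(BJ)/def2-SVP in the gas phase that comes to 42.9 kcal/mol.

What about free energy? The harmonic treatment brings a barrier in free energy (harmonic, 1 atm) above the reactant at its lowest located minimum at ωB97M-V/def2-TZVP//B3LYP-D3(BJ)/def2-SVP in the gas phase that comes to 43.9 kcal/mol, and the change of standard state brings a barrier in free energy (harmonic, 1 M) above the reactant at its lowest located minimum at ωB97M-V/def2-TZVP//B3LYP-D3(BJ)/def2-SVP in the gas phase that comes to 43.9 kcal/mol.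

How do the soft vibrations enter? The treatment of low modes after Grimme places each vibration's entropy between that of a harmonic oscillator and that of a free rotor, closer to the rotor the softer the vibration, and keeps zero-point energy and enthalpy harmonic. This treatment brings a barrier in free energy (low modes after Grimme, 1 atm) above the reactant at its lowest located minimum at ωB97M-V/def2-TZVP//B3LYP-D3(BJ)/def2-SVP in the gas phase that comes to 43.8 kcal/mol, and the change of standard state brings a barrier in free energy (low modes after Grimme, 1 M) above the reactant at its lowest located minimum at ωB97M-V/def2-TZVP//B3LYP-D3(BJ)/def2-SVP in the gas phase that comes to 43.8 kcal/mol.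

Where else can the count begin? The minimum at the reactant end of the path is a starting point of its own. From there the step faces a barrier in electronic energy above the minimum at the reactant end of the path at ωB97M-V/def2-TZVP//B3LYP-D3(BJ)/def2-SVP in the gas phase that comes to 47.9 kcal/mol.

Where does the step lead? Its path ends with a reaction energy in electronic energy between the minima at the two ends of the path at ωB97M-V/def2-TZVP//B3LYP-D3(BJ)/def2-SVP in the gas phase that comes to 4.7 kcal/mol. A second figure for those two minima is a reaction energy in electronic energy between the minima at the two ends of the path at B3LYP-D3(BJ)/def2-SVP in the gas phase that comes to 3.2 kcal/mol. For the separate molecules, the calculation arrives at a reaction energy in electronic energy between the separate, relaxed molecules of the two sides at ωB97M-V/def2-TZVP//B3LYP-D3(BJ)/def2-SVP in the gas phase that comes to 6.3 kcal/mol. The blind forecast of 4.0 kcal/mol for the reaction energy in electronic energy between the separate, relaxed molecules of the two sides at ωB97M-V/def2-TZVP//B3LYP-D3(BJ)/def2-SVP in the gas phase lies 2.3 kcal/mol under the calculated value.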